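As drawn, `C/[N+:7]([CH2-:3])=[CH:9]\C#N` carries a formal positive charge on N7 and a formal negative charge on the methylene carbon C3. N7 also bears a methyl group, and its other carbon neighbour, C9, holds a cyano group and one hydrogen. The alkyne `CC(C)(C)[C:4]#[CH:2]` has a tert-butyl group on C4 and a hydrogen on the terminal carbon C2. In the product `CC(C)(C)[C:4]1=[CH:2][CH2:3][N:7](C)[C@@H:9]1C#N` these atoms are joined in a five-membered ring. C9-C4 forms, so the cyano-bearing carbon ends up next to the carbon that carries the tert-butyl group. C3-C2 forms between the two ends that hold only hydrogens. C4-C2, a triple bond in the alkyne, is drawn as a double bond in the product, N7-C9 goes from a double to a single bond, and C3-N7 is drawn single in both structures.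

The saddle point of this step and the minima on both sides of it were optimised at B3LYP-D3(BJ)/def2-SVP; the other levels enter as single points on those structures. How high is the barrier at the level of the optimisation? What does the dispersion term contribute to it? What does a change of level do to the number?

A convention comes before any energy: barriers are counted from the separated molecules; unless something else is named they are given in electronic energy, in the gas phase, at B3LYP-D3(BJ)/def2-SVP.

The shifts are taken up ahead of the barriers. For the dispersion term the computed result is that at B3LYP-D3(BJ)/def2-SVP, in electronic energy, the D3(BJ) dispersion term lowers the barrier, counted from the separated molecules, by 9.1 kcal/mol. For the remaining level, going from B3LYP-D3(BJ)/def2-SVP to ωB97M-V/def2-TZVP//B3LYP-D3(BJ)/def2-SVP, in electronic energy in the gas phase, raises the barrier, counted from the separated molecules, by 2.6 kcal/mol.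

The barriers themselves can now be set side by side for this one addition: the barrier in electronic energy above the separated molecules in the gas phase, always with the saddle point and the minima on both sides as optimised at B3LYP-D3(BJ)/def2-SVP, comes to 0.2 kcal/mol at B3LYP-D3(BJ)/def2-SVP, 9.3 kcal/mol at B3LYP/def2-SVP and 2.8 kcal/mol at ωB97M-V/def2-TZVP.

The reaction energies stand apart from the barriers. At the level of the optimisation the calculation gives a reaction energy of -72.7 kcal/mol in electronic energy between the separate, relaxed molecules of the two sides at B3LYP-D3(BJ)/def2-SVP in the gas phase. With the dispersion term left out, ring formation comes with a reaction energy of -63.7 kcal/mol in electronic energy between the separate, relaxed molecules of the two sides at B3LYP/def2-SVP//B3LYP-D3(BJ)/def2-SVP in the gas phase. The third level assigns the step a reaction energy of -77.1 kcal/mol in electronic energy between the separate, relaxed molecules of the two sides at ωB97M-V/def2-TZVP//B3LYP-D3(BJ)/def2-SVP in the gas phase.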